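Question: where between the open reactant and the ring does the saddle point of this step lie, and how high is it?

The step as drawn is `CC/[N:5]=[C:4](\C)[CH-:3][N+:9]#[C:1]c1cccc([N+](=O)[O-])c1>>CC[n:5]1[c:4](C)[cH:3][n:9][c:1]1-c1cccc([N+](=O)[O-])c1`. As drawn, from left to right, this step is a ring closure of a C-imidoyl nitrile ylide to an imidazole.

Start with the atoms. The reactant holds an open chain of five atoms: N5, C4, C3, N9 and C1. An ethyl group sits on N5, a methyl group on C4, and a phenyl ring bearing a nitro group on C1. In the drawing, C3 carries a formal negative charge and N9 a formal positive charge. The chain's bonds are drawn as a double bond C4-N5, a single bond C3-C4 and a triple bond C1-N9. The product is a five-membered ring. It needs one new bond, C1-N5, which joins the two ends of the chain, and as drawn no bond breaks. Three questions are open. How far apart do the two ends still stand at the saddle point? How much of the new bond exists there, and what has happened to the bonds of the old chain? Does charge pass from N5 to C1 on the approach?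

The optimised saddle point has C1-N5 measuring 2.69 Å at the transition state, and the path ends with C1-N5 measuring 1.39 Å at the product end of the path. For the bonding, bond orders are Wiberg bond orders in the IAO basis and charges are IAO charges, at B3LYP-D3(BJ)/def2-SVP. The forming bond shows a C1-N5 bond order of 0.14 at the transition state, and C1-N5 has made 7% of its change in bond order. The bonds of the old chain show a C3-C4 bond order of 1.13, a C1-N9 bond order of 2.12 and a C4-N5 bond order of 1.73. The transition state is early.

Now the charges, atom by atom. C1 carries a charge of 0.02 e on C1 at the reactant end of the path and a charge of 0.13 e on C1 at the transition state. N5 carries a charge of -0.33 e on N5 at the reactant end of the path and a charge of -0.34 e on N5 at the transition state.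

How high is this saddle point? Unless the sentence names something else, read every energy as electronic energy at ωB97M-V/def2-TZVP on geometries from B3LYP-D3(BJ)/def2-SVP in the gas phase and every barrier as measured from the reactant at its lowest located minimum. In the calculation, the barrier in electronic energy above the reactant at its lowest located minimum in the gas phase, always with the saddle point and the minima on both sides as optimised at B3LYP-D3(BJ)/def2-SVP, comes to 2.0 kcal/mol at B3LYP-D3(BJ)/def2-SVP, 2.4 kcal/mol at M06-2X/6-311+G(d,p), 2.7 kcal/mol at ωB97X-D/6-311+G(d,p), 2.6 kcal/mol at ωB97X-D/def2-SVP and 2.7 kcal/mol at ωB97M-V/def2-TZVP.

Does a surrounding continuum alter that height? As computed, the barrier, counted from the reactant at its lowest located minimum, moves by 0.9 kcal/mol on the way from the gas phase into the SMD (solvation model based on density) continuum model of acetonitrile, at B3LYP-D3(BJ)/def2-SVP, in electronic energy: the two values count as about the same.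

Where does the step end? The calculation places the ring at a reaction energy that comes to -67.7 kcal/mol between the reactant and the product, each at its lowest located minimum, in electronic energy at ωB97M-V/def2-TZVP//B3LYP-D3(BJ)/def2-SVP in the gas phase.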